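`CCO[C@H:4]1[CH2:9][C:1](OC)=[N:3]1`

Notes on this one, for later. On C4 sits an ethoxy group, bound through its oxygen, plus one hydrogen, and C4 is the one stereocentre drawn. C1 carries a methoxy group, also bound through oxygen. C9, between those two carbons, is a plain methylene with two hydrogens, and N3 bears no group at all. The whole reactant, `CCO[C@H]1CC(OC)=N1`, is a four-membered ring of three carbons and one nitrogen, with one double bond in it. Going round the ring in the labelled form, `CCO[C@H:4]1[CH2:9][C:1](OC)=[N:3]1`, C4 is joined to C9, C9 to C1, C1 to N3 by the double bond, and N3 back to C4.

Now the change: `CCO[C@H:4]1[CH2:9][C:1](OC)=[N:3]1>>CCO/[CH:4]=[N:3]/[C:1](OC)=[CH2:9]`. The ring comes apart where C9-C4 breaks. In the same step C9-C1 rises to a double bond, N3-C4 rises to a double bond, and C1-N3 drops to a single bond.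

What comes out is `[CH2:9]=[C:1](/[N:3]=[CH:4]/OCC)OC`, an open chain running C4, N3, C1, C9, with two double bonds. The ethoxy group stays on C4, which keeps its hydrogen and is now a carbon of the carbon-nitrogen double bond. The methoxy group stays on C1, now a carbon of the carbon-carbon double bond. C9 ends up as the methylene end of the chain, still with its two hydrogens. N3 still carries no group and stands inside the chain, between C4 and C1. C4 is no longer a stereocentre, and across its double bond the ethoxy group and C1 are drawn trans.

41 reactions that we have computed ourselves make up a card of this reaction's class: each, as drawn, a four-electron ring opening of a 1-azetine, each with a path that joins its two ends; all of them are computed here along the path that forms the new carbon-nitrogen double bond in the (E) form, and start from a 2-methoxy-1-azetine with a group at position 4. A barrier counts from the minimum at the reactant end of the path; all energies are electronic, at ωB97M-V/def2-TZVP//B3LYP-D3(BJ)/def2-SVP in the gas phase. From 27.7 kcal/mol to 38.9 kcal/mol run the middle eight tenths of the card's barriers; the median of all is 34.8 kcal/mol. With each member left out in turn, the median of the others misses its barrier by 2.9 kcal/mol on the mean and comes within two kcal/mol for 54% of them. The card's estimate for this reaction, made without it, comes to 34.8 kcal/mol. Computed for this reaction itself, the barrier is 25.2 kcal/mol. Among the card's barriers this one lies under the lower end of the span that holds eight of ten. The estimate missed by 9.6 kcal/mol, too high; that is larger than the card's mean error of 2.9 kcal/mol. At the saddle point, for C9-C4 the card's middle eight tenths run from 2.12 Å to 2.17 Å, the card's estimate is 2.16 Å, the calculated length 2.10 Å. Judged by how far the bond changes have come, the transition state is central.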